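In `CO[C:9](=[CH2:6])[N-:8][N+:1]#[C:7]c1ccccc1Cl`, C7 carries an aryl ring with a chlorine atom next to the point of attachment, and N1 stands between C7 and N8. N8 is bonded to C9, which carries a methoxy group and the methylene end C6. The formal charges sit on N1, positive, and on N8, negative.

Which bonds have to change? The reaction as drawn is `CO[C:9](=[CH2:6])[N-:8][N+:1]#[C:7]c1ccccc1Cl>>CO[C:9]1=[N:8][N:1]=[C:7](c2ccccc2Cl)[CH2:6]1`. C7-C6 forms. C9-C6 drops to a single bond, and N8-C9 rises to a double bond. C7-N1 is drawn triple on the left and double on the right. The product is a ring of five atoms and carries no formal charge. As drawn, from left to right, this step is a 1,5-electrocyclisation of an N-vinyl nitrile imine.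

Where do the structures come from? The saddle point and the minima on both sides were optimised at B3LYP-D3(BJ)/def2-SVP, and each further level is a single point on those geometries.

How high is the saddle point, and what reaction energy goes with it? Energies are given in electronic energy at B3LYP-D3(BJ)/def2-SVP in the gas phase and a barrier is counted from the reactant at its lowest located minimum, unless something else is named. The calculation places the step at a 15.9 kcal/mol barrier at B3LYP-D3(BJ)/def2-SVP in the gas phase, in electronic energy, above the reactant at its lowest located minimum. The change from reactant to product comes with a -43.3 kcal/mol reaction energy at B3LYP-D3(BJ)/def2-SVP in the gas phase, in electronic energy, between the reactant and the product, each at its lowest located minimum.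

What number does each other level give for this one saddle point, and what shift does that make against the geometry's own level? One basis set after another comes next, and the opening question concerns B3LYP-D3(BJ)/6-31G(d). This single point yields a 13.6 kcal/mol barrier at B3LYP-D3(BJ)/6-31G(d)//B3LYP-D3(BJ)/def2-SVP in the gas phase, in electronic energy, above the reactant at its lowest located minimum. For the reaction as a whole it yields a -47.5 kcal/mol reaction energy at B3LYP-D3(BJ)/6-31G(d)//B3LYP-D3(BJ)/def2-SVP in the gas phase, in electronic energy, between the reactant and the product, each at its lowest located minimum. In electronic energy in the gas phase, the change from B3LYP-D3(BJ)/def2-SVP to B3LYP-D3(BJ)/6-31G(d)//B3LYP-D3(BJ)/def2-SVP lowers the barrier, counted from the reactant at its lowest located minimum, by 2.3 kcal/mol.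

What stands at B3LYP-D3(BJ)/def2-TZVP? The saddle point comes out with a 15.3 kcal/mol barrier at B3LYP-D3(BJ)/def2-TZVP//B3LYP-D3(BJ)/def2-SVP in the gas phase, in electronic energy, above the reactant at its lowest located minimum. The product side brings a -42.4 kcal/mol reaction energy at B3LYP-D3(BJ)/def2-TZVP//B3LYP-D3(BJ)/def2-SVP in the gas phase, in electronic energy, between the reactant and the product, each at its lowest located minimum. In electronic energy in the gas phase, the change from B3LYP-D3(BJ)/def2-SVP to B3LYP-D3(BJ)/def2-TZVP//B3LYP-D3(BJ)/def2-SVP moves the barrier, counted from the reactant at its lowest located minimum, by 0.6 kcal/mol: the two values count as about the same.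

Three levels with other functionals remain. How high is the saddle point at PBE0-D3(BJ)/def2-TZVP? This single point returns a 15.5 kcal/mol barrier at PBE0-D3(BJ)/def2-TZVP//B3LYP-D3(BJ)/def2-SVP in the gas phase, in electronic energy, above the reactant at its lowest located minimum. The whole reaction stands at a -48.3 kcal/mol reaction energy at PBE0-D3(BJ)/def2-TZVP//B3LYP-D3(BJ)/def2-SVP in the gas phase, in electronic energy, between the reactant and the product, each at its lowest located minimum. In electronic energy in the gas phase, the change from B3LYP-D3(BJ)/def2-SVP to PBE0-D3(BJ)/def2-TZVP//B3LYP-D3(BJ)/def2-SVP moves the barrier, counted from the reactant at its lowest located minimum, by 0.4 kcal/mol: the two values count as about the same.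

And at ωB97M-V/def2-TZVP? Here the step has a 12.5 kcal/mol barrier at ωB97M-V/def2-TZVP//B3LYP-D3(BJ)/def2-SVP in the gas phase, in electronic energy, above the reactant at its lowest located minimum. Its reaction energy appears as a -54.2 kcal/mol reaction energy at ωB97M-V/def2-TZVP//B3LYP-D3(BJ)/def2-SVP in the gas phase, in electronic energy, between the reactant and the product, each at its lowest located minimum. In electronic energy in the gas phase, the change from B3LYP-D3(BJ)/def2-SVP to ωB97M-V/def2-TZVP//B3LYP-D3(BJ)/def2-SVP lowers the barrier, counted from the reactant at its lowest located minimum, by 3.4 kcal/mol.

The remaining level is ωB97X-D/6-311+G(d,p), which has a basis set of its own. On the same structures the step shows a 14.0 kcal/mol barrier at ωB97X-D/6-311+G(d,p)//B3LYP-D3(BJ)/def2-SVP in the gas phase, in electronic energy, above the reactant at its lowest located minimum. The reactant and the product are separated by a -52.3 kcal/mol reaction energy at ωB97X-D/6-311+G(d,p)//B3LYP-D3(BJ)/def2-SVP in the gas phase, in electronic energy, between the reactant and the product, each at its lowest located minimum. In electronic energy in the gas phase, the change from B3LYP-D3(BJ)/def2-SVP to ωB97X-D/6-311+G(d,p)//B3LYP-D3(BJ)/def2-SVP lowers the barrier, counted from the reactant at its lowest located minimum, by 1.9 kcal/mol.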